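Question: when the saddle point of `CCC[C:9]#[N+:7][S-:8].CS[C:4](C)=[CH2:5]>>CCC[C:9]1=[N:7][S:8][CH2:5][C@@:4]1(C)SC` is kept as it stands, what does the barrier come to at other levels of theory?

Two bonds have to be made, C9-C4 and S8-C5, and as drawn none has to be broken outright. C4-C5 drops to a single bond. C9-N7 is drawn triple on the left and double on the right. In the left-hand molecule, C9 carries a propyl chain, N7 a positive formal charge and S8 a negative one. In its partner, C4 carries a methyl group and a methylsulfanyl group, and C5 is a methylene end. C9, N7, S8, C5 and C4 then stand in a five-membered ring, with both groups still on C4 and the propyl chain still on C9, and the product has no formal charges.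

As drawn, from left to right, this step is a 1,3-dipolar cycloaddition of a nitrile sulfide to an alkene.

The saddle point and the minima on both sides were optimised at B3LYP-D3(BJ)/def2-SVP, which is the geometry's own level. Every other level here is a single point on those geometries, with the atoms left where they are. What does a single point at B3LYP-D3(BJ)/6-31G(d) do to the barrier? What does one at M06-2X/6-31G(d) do, and what does one at ωB97X-D/def2-TZVP do? And what reaction energy does each of these levels give?

Energies enter at this point. Barriers are counted from the separated molecules; unless something else is named they are given in electronic energy, in the gas phase, at B3LYP-D3(BJ)/def2-SVP.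

Take the shifts level by level, beginning with the level that differs from the geometry's own in its basis set alone. Going from B3LYP-D3(BJ)/def2-SVP to B3LYP-D3(BJ)/6-31G(d)//B3LYP-D3(BJ)/def2-SVP, in electronic energy in the gas phase, moves the barrier, counted from the separated molecules, by 0.9 kcal/mol, which counts as about the same. The next level keeps that same basis set and carries another functional. Going from B3LYP-D3(BJ)/def2-SVP to M06-2X/6-31G(d)//B3LYP-D3(BJ)/def2-SVP, in electronic energy in the gas phase, raises the barrier, counted from the separated molecules, by 4.8 kcal/mol. The last level differs from the geometry's own in functional and in basis set. Going from B3LYP-D3(BJ)/def2-SVP to ωB97X-D/def2-TZVP//B3LYP-D3(BJ)/def2-SVP, in electronic energy in the gas phase, raises the barrier, counted from the separated molecules, by 8.1 kcal/mol.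

The barriers themselves come in the same order of levels, beginning with the geometry's own. With the saddle point and the minima on both sides kept as optimised at B3LYP-D3(BJ)/def2-SVP, the barrier in electronic energy above the separated molecules in the gas phase comes to 5.3 kcal/mol at B3LYP-D3(BJ)/def2-SVP, 6.2 kcal/mol at B3LYP-D3(BJ)/6-31G(d), 10.1 kcal/mol at M06-2X/6-31G(d) and 13.4 kcal/mol at ωB97X-D/def2-TZVP.

Now the reaction energies, taken in that order again. The step carries a -44.9 kcal/mol reaction energy in electronic energy between the separate, relaxed molecules of the two sides at B3LYP-D3(BJ)/def2-SVP in the gas phase. Next comes a -44.5 kcal/mol reaction energy in electronic energy between the separate, relaxed molecules of the two sides at B3LYP-D3(BJ)/6-31G(d)//B3LYP-D3(BJ)/def2-SVP in the gas phase. The calculation then has a -48.5 kcal/mol reaction energy in electronic energy between the separate, relaxed molecules of the two sides at M06-2X/6-31G(d)//B3LYP-D3(BJ)/def2-SVP in the gas phase. The set closes with a -46.4 kcal/mol reaction energy in electronic energy between the separate, relaxed molecules of the two sides at ωB97X-D/def2-TZVP//B3LYP-D3(BJ)/def2-SVP in the gas phase.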